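We start at the reactant end of the path, with the two molecules as drawn. One is the diazo compound `C[CH:2]=[N+:4]=[N-:1]`. Its C2 carries the methyl group and one hydrogen, N4 is the central nitrogen with the formal positive charge, and N1 is the terminal nitrogen with the formal negative charge. The other is the quinone `COC(=O)C1=CC(=O)[CH:5]=[CH:9]C1=O`, a ring of six atoms with two ring carbonyl groups. The ester group sits on a carbon of one ring double bond. C5 and C9 are the two carbons of the other ring double bond, each with one hydrogen. C9 is the carbon whose neighbouring carbonyl group lies next to the ester-bearing carbon.

Now we read across to the product, `COC(=O)C1=CC(=O)[C@@H:5]2[N:1]=[N:4][C@@H:2](C)[C@@H:9]2C1=O`. Two bonds form: C2-C9 and N1-C5. C2-N4 drops to a single bond, and C9-C5 drops to a single bond. The product holds a new ring of five atoms, made of C5, N1, N4, C2 and C9, and the ring of six atoms is still there.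

That puts three questions on the board. Where on the path does the transition state lie? How high is it? And do C2-C9 and N1-C5 change together or one after the other?

We fix our terms now. Unless something else is named, an energy here is an electronic energy at B3LYP-D3(BJ)/def2-SVP in the gas phase, and a barrier is counted from the complex of the two partners. The charges are IAO charges and the bond orders are of Wiberg's kind, in the IAO basis.

We walk along the path from the reactant end and stop at the saddle point, where the reacting atoms form a ring of five atoms. In the calculation, the transition state comes at 43% of the stretch of the path in which the bonds change, and judged by how far the bond changes have come, the transition state is early. Here we look at the two forming bonds and at the energy of the whole assembly. At the optimised saddle point, 43% into the stretch of the path in which the bonds change, the electronic energy at B3LYP-D3(BJ)/def2-SVP in the gas phase stands at 12.7 kcal/mol above the complex of the two partners; C2-C9 is 2.14 Å long (bond order 0.39), N1-C5 is 2.30 Å long (0.28).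

Now for the height of the step. The computed step has a barrier of 12.7 kcal/mol in electronic energy above the complex of the two partners at B3LYP-D3(BJ)/def2-SVP in the gas phase. Beside it stands a barrier of 11.6 kcal/mol in electronic energy above the complex of the two partners at ωB97M-V/def2-TZVP//B3LYP-D3(BJ)/def2-SVP in the gas phase.

We go on toward the product end and look again at the same two distances, their bond orders and the energy. On the computed path, 76% into the stretch of the path in which the bonds change, the electronic energy at B3LYP-D3(BJ)/def2-SVP in the gas phase stands at 1.1 kcal/mol below the complex of the two partners; C2-C9 is 1.67 Å long (bond order 0.85), N1-C5 is 1.99 Å long (0.61).

Back to the third question on the board, and we take the two new bonds one at a time. C2-C9 is half changed at 48% of the stretch of the path in which the bonds change. For the other new bond, N1-C5 is half changed at 61% of that stretch.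

One thing remains to ask: how does the whole path look from end to end? In the calculation, the path runs in one stage.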